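The question: how high is the barrier of `COC(=O)O[C:5]1=[C:6](OC)[CH2:2][O:7][C:8](=O)[CH2:3]1>>COC(=O)O[C:5]([C:6](OC)=[CH2:2])=[CH2:3].O=[C:8]=[O:7]`, and what does that figure depend on?

The lactone `COC(=O)O[C:5]1=[C:6](OC)[CH2:2][O:7][C:8](=O)[CH2:3]1` has a six-membered ring. Its double bond C5-C6 carries a carbonate group on C5 and a methoxy group on C6. C2 is a methylene group between C6 and the ring oxygen O7, and C3 is a methylene group between C5 and the carbonyl carbon C8. Comparing the two sides of the reaction, C3-C8 and C2-O7 break, C3-C5 and C6-C2 rise to double bonds, C5-C6 drops to a single bond, and O7-C8 rises to a double bond.

As drawn, from left to right, this step is a retro-hetero-Diels-Alder loss of carbon dioxide from a 3,6-dihydro-2-pyranone to a diene.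

The forecaster judged C2-O7 the weaker bond and expected it to stretch ahead of C3-C8; it pictured positive charge spread over C2, C6 and C5. The forecaster reasoned that the methoxy group on C6 should stabilise that charge (probably a mistake, since a group on the middle carbon of an allyl cation cannot share the charge by resonance), and that the carbonate oxygen on C5 should help by conjugation. The forecaster concluded that both groups should push the barrier below that of a bare lactone. For the overall energy, the forecaster reasoned that the release of stable carbon dioxide should outweigh the loss of a carbon-carbon and a carbon-oxygen sigma bond. It expected the product diene to twist and gain little from conjugation. The forecaster concluded that the extrusion should run downhill in electronic energy.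

What follows is electronic energy at ωB97M-V/def2-TZVP on geometries from B3LYP-D3(BJ)/def2-SVP in the gas phase wherever nothing else is named, with each barrier counted from the reactant at its lowest located minimum.

The calculation places the saddle point at a barrier in electronic energy above the reactant at its lowest located minimum at ωB97M-V/def2-TZVP//B3LYP-D3(BJ)/def2-SVP in the gas phase that comes to 46.9 kcal/mol. The blind forecast of 34.0 kcal/mol for the barrier in electronic energy above the reactant at its lowest located minimum at ωB97M-V/def2-TZVP//B3LYP-D3(BJ)/def2-SVP in the gas phase was 12.9 kcal/mol too low.

Zero-point energy is the first correction, and with it the same saddle point shows a barrier in electronic energy with zero-point energy above the reactant at its lowest located minimum at ωB97M-V/def2-TZVP//B3LYP-D3(BJ)/def2-SVP in the gas phase that comes to 44.2 kcal/mol. Enthalpy comes next, with a barrier in enthalpy above the reactant at its lowest located minimum at ωB97M-V/def2-TZVP//B3LYP-D3(BJ)/def2-SVP in the gas phase that comes to 44.2 kcal/mol. Free energy follows, with a barrier in free energy (harmonic, 1 atm) above the reactant at its lowest located minimum at ωB97M-V/def2-TZVP//B3LYP-D3(BJ)/def2-SVP in the gas phase that comes to 44.5 kcal/mol. For the other standard state, the entry is a barrier in free energy (harmonic, 1 M) above the reactant at its lowest located minimum at ωB97M-V/def2-TZVP//B3LYP-D3(BJ)/def2-SVP in the gas phase that comes to 44.5 kcal/mol.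

The treatment of low modes after Grimme gives each vibration an entropy between that of a harmonic oscillator and that of a free rotor, closer to the rotor the softer the vibration, while zero-point energy and enthalpy stay harmonic. Under that treatment the saddle point stands at a barrier in free energy (low modes after Grimme, 1 atm) above the reactant at its lowest located minimum at ωB97M-V/def2-TZVP//B3LYP-D3(BJ)/def2-SVP in the gas phase that comes to 44.4 kcal/mol. Its counterpart for the other standard state is a barrier in free energy (low modes after Grimme, 1 M) above the reactant at its lowest located minimum at ωB97M-V/def2-TZVP//B3LYP-D3(BJ)/def2-SVP in the gas phase that comes to 44.4 kcal/mol.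

The zero of the count can also be moved, and the same saddle point then comes with a barrier in electronic energy above the minimum at the reactant end of the path at ωB97M-V/def2-TZVP//B3LYP-D3(BJ)/def2-SVP in the gas phase that comes to 45.2 kcal/mol.

The path ends on a reaction energy of -7.5 kcal/mol in electronic energy between the minima at the two ends of the path at ωB97M-V/def2-TZVP//B3LYP-D3(BJ)/def2-SVP in the gas phase. The same path also carries a reaction energy of -7.7 kcal/mol in electronic energy between the minima at the two ends of the path at B3LYP-D3(BJ)/def2-SVP in the gas phase. Full separation brings a reaction energy of -1.1 kcal/mol in electronic energy between the separate, relaxed molecules of the two sides at ωB97M-V/def2-TZVP//B3LYP-D3(BJ)/def2-SVP in the gas phase. The blind forecast of -6.0 kcal/mol for the reaction energy in electronic energy between the separate, relaxed molecules of the two sides at ωB97M-V/def2-TZVP//B3LYP-D3(BJ)/def2-SVP in the gas phase was 4.9 kcal/mol too low.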